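To find the bonds that have to be made and broken, you start from the reaction as drawn: `C[CH:9]=[N+:1]=[N-:3].c1cc(C[C:2]#[CH:5])co1>>C[C@@H:9]1[N:1]=[N:3][CH:5]=[C:2]1Cc1ccoc1`. Look at the labels. C9-C2 forms, and N3-C5 forms. What happens to the bonds already there? C9-N1 drops to a single bond. C2-C5, drawn triple on the left, is drawn double on the right. The new ring holds C9, N1, N3, C5 and C2, five atoms, and the other ring, the one with the oxygen, stays as drawn on both sides. As drawn, from left to right, this step is a 1,3-dipolar cycloaddition of a diazo compound to an alkyne.

Now you have two ends and a saddle point between them. How high is the barrier? And which barrier do you mean? One saddle point can be quoted as several numbers, all of them correct, and each one needs asking what it counts. Which kind of energy is it? Which level? Let us take these in turn.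

Before any number, the convention: what follows is electronic energy at ωB97M-V/def2-TZVP on geometries from B3LYP-D3(BJ)/def2-SVP in the gas phase, with each barrier counted from the separated molecules, wherever nothing else is named. With that settled, the calculation arrives at a barrier of 13.7 kcal/mol above the separated molecules, in electronic energy at ωB97M-V/def2-TZVP//B3LYP-D3(BJ)/def2-SVP in the gas phase.

That is the bare electronic energy. What is the next kind? Take zero-point energy, and you meet a barrier of 15.1 kcal/mol above the separated molecules, in electronic energy with zero-point energy at ωB97M-V/def2-TZVP//B3LYP-D3(BJ)/def2-SVP in the gas phase. The enthalpy of activation is the difference in enthalpy between the saddle point and the separated molecules, and it holds their zero-point and thermal energy. For this saddle point the calculation has a barrier of 14.4 kcal/mol above the separated molecules, in enthalpy at ωB97M-V/def2-TZVP//B3LYP-D3(BJ)/def2-SVP in the gas phase.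

Now free energy, with harmonic vibrations: what does the same saddle point cost? It costs a barrier of 28.0 kcal/mol above the separated molecules, in free energy (harmonic, 1 atm) at ωB97M-V/def2-TZVP//B3LYP-D3(BJ)/def2-SVP in the gas phase. Two choices remain inside free energy. How are the low modes treated? Handling them differently brings you to a barrier of 28.4 kcal/mol above the separated molecules, in free energy (low modes after Grimme, 1 atm) at ωB97M-V/def2-TZVP//B3LYP-D3(BJ)/def2-SVP in the gas phase. And the standard state? Keep the harmonic treatment, change the standard state, and you see a barrier of 26.2 kcal/mol above the separated molecules, in free energy (harmonic, 1 M) at ωB97M-V/def2-TZVP//B3LYP-D3(BJ)/def2-SVP in the gas phase. Put the low-mode treatment and this standard state in place at once, and the calculation lands on a barrier of 26.5 kcal/mol above the separated molecules, in free energy (low modes after Grimme, 1 M) at ωB97M-V/def2-TZVP//B3LYP-D3(BJ)/def2-SVP in the gas phase.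

Next, keep the geometries and swap the method: what does each level give? With the saddle point and the minima on both sides kept as optimised at B3LYP-D3(BJ)/def2-SVP, the barrier in electronic energy above the separated molecules in the gas phase comes to 10.3 kcal/mol at B3LYP-D3(BJ)/def2-SVP, 8.7 kcal/mol at B3LYP-D3(BJ)/6-31G(d), 11.9 kcal/mol at M06-2X/6-31G(d) and 13.7 kcal/mol at ωB97M-V/def2-TZVP. Set against the geometry's own level, going from B3LYP-D3(BJ)/def2-SVP to B3LYP-D3(BJ)/6-31G(d)//B3LYP-D3(BJ)/def2-SVP, in electronic energy in the gas phase, lowers the barrier, counted from the separated molecules, by 1.6 kcal/mol. In the same comparison, going from B3LYP-D3(BJ)/def2-SVP to M06-2X/6-31G(d)//B3LYP-D3(BJ)/def2-SVP, in electronic energy in the gas phase, raises the barrier, counted from the separated molecules, by 1.6 kcal/mol.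

Where does the step lead, then? The path shows a reaction energy that comes to -51.9 kcal/mol between the minima at the two ends of the path, in electronic energy at B3LYP-D3(BJ)/def2-SVP in the gas phase. The step has a reaction energy that comes to -55.5 kcal/mol between the minima at the two ends of the path, in electronic energy at ωB97M-V/def2-TZVP//B3LYP-D3(BJ)/def2-SVP in the gas phase.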